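The drawing comes first: `Clc1cccc(C[C:8]#[CH:5])c1.C1CO[BH:6]O1>>Clc1cccc(C/[CH:8]=[CH:5]/[B:6]2OCCO2)c1`. C5 is the terminal alkyne carbon and carries one hydrogen. C8 is the inner alkyne carbon and carries a methylene group, which links it to a benzene ring with a chlorine meta to that group. In the other partner, B6 is bonded to two ring oxygens and to H6. Reading across the arrow, C5-B6 forms, C8-H6 forms and B6-H6 breaks. The product has boron on the terminal carbon, and the triple bond of the alkyne is drawn as a double bond. The step drawn here, read from left to right, is a hydroboration of an alkyne by a free monomeric borane, boron and hydrogen adding to one side over four centres.

What the drawing leaves open has to be asked plainly. How high is the barrier of this step? From which starting point is it counted? Does the number stay put when the method changes and the structures are held fixed?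

A number needs its terms stated first: here the level is ωB97M-V/def2-TZVP//B3LYP-D3(BJ)/def2-SVP in the gas phase, energies are told in electronic energy and a barrier is measured from the separated molecules, save where something else is named. On those terms the step carries a barrier of 31.9 kcal/mol at ωB97M-V/def2-TZVP//B3LYP-D3(BJ)/def2-SVP in the gas phase, in electronic energy, above the separated molecules.

A sceptic asks next what else can serve as a zero. The two partners also form a complex, the minimum at the reactant end of the path. Starting there, the step carries a barrier of 38.6 kcal/mol at ωB97M-V/def2-TZVP//B3LYP-D3(BJ)/def2-SVP in the gas phase, in electronic energy, above the complex of the two partners. How far apart do the two zeros lie at the level of the geometries? There, counted from the complex of the two partners the barrier in electronic energy at B3LYP-D3(BJ)/def2-SVP in the gas phase is 9.0 kcal/mol higher than counted from the separated molecules. One caution: in a basis of this size each partner borrows the other's basis functions once the two are close, which lowers the complex and the transition state by a few kcal/mol against the separated molecules (basis-set superposition).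

That settles what the zero has to be told for; the method is the next thing to check. What does each method give on the same structures? Keeping the structures of the saddle point and of the minima on both sides as B3LYP-D3(BJ)/def2-SVP gave them, the barrier in electronic energy above the separated molecules in the gas phase is 29.7 kcal/mol at B3LYP-D3(BJ)/def2-SVP, 30.3 kcal/mol at M06-2X/6-31G(d), 23.3 kcal/mol at PBE0-D3(BJ)/def2-SVP, 27.6 kcal/mol at PBE0-D3(BJ)/def2-TZVP and 31.9 kcal/mol at ωB97M-V/def2-TZVP.

How far does each of the other methods move the number from the one that produced the geometries? Take them in turn. Set against B3LYP-D3(BJ)/def2-SVP, M06-2X/6-31G(d)//B3LYP-D3(BJ)/def2-SVP moves the barrier, counted from the separated molecules, by 0.6 kcal/mol: the two values count as about the same; both barriers are in electronic energy in the gas phase. The next comparison changes the functional: set against B3LYP-D3(BJ)/def2-SVP, PBE0-D3(BJ)/def2-SVP//B3LYP-D3(BJ)/def2-SVP lowers the barrier, counted from the separated molecules, by 6.4 kcal/mol; both barriers are in electronic energy in the gas phase. The third changes the basis set as well: set against B3LYP-D3(BJ)/def2-SVP, PBE0-D3(BJ)/def2-TZVP//B3LYP-D3(BJ)/def2-SVP lowers the barrier, counted from the separated molecules, by 2.1 kcal/mol; both barriers are in electronic energy in the gas phase.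

One question remains: where does the step lead? The path shows a -45.2 kcal/mol reaction energy at B3LYP-D3(BJ)/def2-SVP in the gas phase, in electronic energy, between the minima at the two ends of the path. The step ends with a -43.8 kcal/mol reaction energy at ωB97M-V/def2-TZVP//B3LYP-D3(BJ)/def2-SVP in the gas phase, in electronic energy, between the minima at the two ends of the path.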